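`C[C:5](O)=[O:2].N[N:9](N)[CH3:4]`

The question is how high the barrier to this step lies and what its transition state looks like. On seeing the structures, the forecaster thought of a four-centre metathesis. The forecaster pictured the central nitrogen N9 giving its lone pair to the carbonyl carbon C5 and the methyl carbon C4 moving over to the carbonyl oxygen O2. The forecaster reasoned that a methyl group would rather travel in a linear backside transfer with inversion. It argued that this geometry would force a front-side transfer within a small ring of atoms. The forecaster judged that the amino groups on N9 and the hydroxyl group on C5 could help only in part and would leave the orbital mismatch of the four-centre transfer in place. The forecaster concluded that this mismatch would make the transfer costly. For the geometry, the forecaster assumed that C4 would stand roughly midway between N9 and O2 with both partial bonds stretched beyond their normal lengths. It thought the two single bonds would be of similar length to begin with. It expected C4-N9 to be a little longer than C4-O2 because the N9-C5 bond and the loss of the carbonyl pi bond should also be partly advanced. The forecaster concluded that the transition state should be roughly symmetric in the methyl transfer and so central.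

Now the calculation. In the structures as drawn, N9-C5 and C4-O2 form, C4-N9 breaks and C5-O2 drops to a single bond. The reacting atoms form a ring of four atoms at the transition state. Here partner A is `C[C:5](=[O:2])O`, which bears O2 and C5, and partner B is `[CH3:4][N:9](N)N`, which bears C4 and N9. The path runs in one stage, and the saddle point has a single imaginary frequency of 498i cm-1.

The methyl group comes next. Partner B brings a C4-N9 distance of 1.45 Å at the reactant end of the path, and the optimised saddle point has a C4-N9 distance of 2.12 Å at the transition state. The forecast of 2.10 Å for C4-N9 came out 0.02 Å too short, which counts as a hit. On the oxygen side, the product end of the path has a C4-O2 distance of 1.42 Å at the product end of the path, and the saddle point has a C4-O2 distance of 2.11 Å at the transition state. The forecast of 2.00 Å for C4-O2 came out 0.11 Å too short, which counts as a hit. The third bond to look at is the one between N9 and the carbonyl carbon, with an N9-C5 distance of 1.47 Å at the product end of the path and an N9-C5 distance of 1.55 Å at the transition state.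

What does the step cost? For the energies, the level is ωB97M-V/def2-TZVP//B3LYP-D3(BJ)/def2-SVP in the gas phase and the energies are given in electronic energy, unless something else is named; a barrier is counted from the complex of the two partners. The barrier in electronic energy above the complex of the two partners in the gas phase, always with the saddle point and the minima on both sides as optimised at B3LYP-D3(BJ)/def2-SVP, comes to 72.7 kcal/mol at B3LYP-D3(BJ)/def2-SVP, 77.7 kcal/mol at M06-2X/def2-TZVP and 76.2 kcal/mol at ωB97M-V/def2-TZVP. The blind forecast of 60.0 kcal/mol for the barrier in electronic energy above the complex of the two partners at ωB97M-V/def2-TZVP//B3LYP-D3(BJ)/def2-SVP in the gas phase came out 16.2 kcal/mol too low. The step ends with a 17.3 kcal/mol reaction energy in electronic energy between the minima at the two ends of the path at ωB97M-V/def2-TZVP//B3LYP-D3(BJ)/def2-SVP in the gas phase.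

How far has each bond come at the saddle point? Here by bond order is meant the Wiberg bond order in the IAO basis, by charge the IAO charge, at B3LYP-D3(BJ)/def2-SVP. The orbitals of the two molecules stand apart as follows: the gap from the HOMO of partner A to the LUMO of partner B at B3LYP-D3(BJ)/def2-SVP, 8.9 eV, is larger than the gap from the HOMO of partner B to the LUMO of partner A at B3LYP-D3(BJ)/def2-SVP, 5.7 eV. As for charge, partner B has given up 0.35 e of charge at the transition state and partner A has taken up 0.35 e of charge at the transition state. The atom O2 goes from a charge of -0.48 e on O2 at the reactant end of the path to a charge of -0.58 e on O2 at the transition state. The atom N9 goes from a charge of -0.09 e on N9 at the reactant end of the path to a charge of 0.05 e on N9 at the transition state.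

On the new bonds the saddle point shows N9-C5 with a bond order of 0.79 and C4-O2 with a bond order of 0.39. On the bond being broken and the carbonyl bond it shows C4-N9 with a bond order of 0.42 and C5-O2 with a bond order of 1.21. In terms of progress, N9-C5 stands at 84% of its change in bond order, C4-O2 stands at 41% of its change in bond order and C4-N9 stands at 59% of its change in bond order. Along the path N9-C5 changes before C4-O2, and along the path C4-N9 lags behind N9-C5. The structure has a synchronicity of 0.81 at the transition state. On average the three forming and breaking bonds stand at 61% of their change in bond order at the transition state. The blind forecast that the transition state would be central does not hold: the transition state is late.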